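`COC(=O)[C:2]1=[C:6](C=O)[CH2:9][C:1](=O)[O:5][CH2:7]1`

C9-C1 and C7-O5 are the two bonds to deal with in `COC(=O)[C:2]1=[C:6](C=O)[CH2:9][C:1](=O)[O:5][CH2:7]1>>COC(=O)[C:2]([C:6](C=O)=[CH2:9])=[CH2:7].O=[C:1]=[O:5]`. The step drawn here, read from left to right, is a retro-hetero-Diels-Alder loss of carbon dioxide from a 3,6-dihydro-2-pyranone to a diene. The reactant `COC(=O)[C:2]1=[C:6](C=O)[CH2:9][C:1](=O)[O:5][CH2:7]1` is a lactone built on a six-membered ring, with one ring oxygen and one ring double bond. C1 is the carbonyl carbon of the lactone and C9 is a ring methylene; C9-C1 breaks. O5 is the ring oxygen and C7 the other ring methylene; C7-O5 breaks. C2 and C6 are the two carbons of the ring double bond: C2 carries the methyl ester group and C6 the aldehyde group. Neither break joins atoms that were apart; the new bonds on the product side are second bonds between atoms already joined. C9-C6 rises to a double bond and C2-C7 rises to a double bond, while C6-C2 drops to a single bond. The product carbon chain is `[CH2:9]=[C:6](C=O)[C:2](=[CH2:7])C(=O)OC`, a diene with C9 and C7 as its methylene ends and the two carbonyl groups on its inner carbons. O5-C1 rises to a double bond. C1, O5 and the carbonyl oxygen on C1 make up the second product, carbon dioxide, `O=C=O`. Throughout this class one molecule becomes two; a single level serves throughout, B3LYP-D3(BJ)/def2-SVP in the gas phase, for geometries and harmonic frequencies too; for both reaction energies the reactant side's energy is taken off the product side's: a difference between the separate, relaxed molecules of the two sides. This step has an electronic reaction energy of 4.1 kcal/mol; with zero-point energy it stands at 0.3 kcal/mol: a correction of -3.8 kcal/mol. Every vibration keeps some energy even at absolute zero, its zero-point energy; where one molecule splits, some of its vibrations turn into translation and rotation of the two parts, which takes from the product side's zero-point energy. Over 8,144 computed steps of every class in which one molecule becomes two (up to 24 non-hydrogen atoms), the correction has a median of -3.8 kcal/mol, and four in five lie between -5.0 kcal/mol and -2.4 kcal/mol; where no class is known, take 3.8 kcal/mol off the electronic reaction energy and keep a margin of 1.4 kcal/mol. The 492 steps counted for this class have their median correction at -3.6 kcal/mol, and four in five of the corrections lie between -3.9 kcal/mol and -3.3 kcal/mol; this step lies inside that range. The reaction energy with zero-point energy of a further step of this class is estimated by its electronic reaction energy less 3.6 kcal/mol, the margin being 0.3 kcal/mol (how far that range reaches from its median); such a margin covers the correction alone and says nothing of how accurate either reaction energy is. On this step the rule by the count of molecules gives 0.3 kcal/mol, which is the computed value to the tenth. The class's rule, worked likewise: 4.1 kcal/mol less 3.6 kcal/mol gives 0.5 kcal/mol, 0.2 kcal/mol from the computed 0.3 kcal/mol, inside the class's margin of 0.3 kcal/mol; of the two the rule by the count of molecules lands nearer. B3LYP-D3(BJ)/def2-SVP puts this step's electronic reaction energy too high: on the same geometries ωB97M-V/def2-TZVP gives +0.9 kcal/mol. With zero-point energy that makes -2.9 kcal/mol, which is downhill, not uphill.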